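How high is the barrier when the tetrahydropyran ring on this thioether starts to move? Here is the molecule: `[CH2:2]1[CH2:1][O:5][C@H:4]([CH2:6][CH2:7]1)[S:3]c1n(C)c(COC(NC)=O)c(n1)COC(=O)NC`. The motion is a tetrahydropyran ring moving out of its chair. Going round, the ring reads C4-O5-C1-C2-C7-C6 and then back to C4, with O5 as its only heteroatom. Both geometries and energies were produced by OrbMol v2, a neural network potential.

Back to the drawing. C4 is the busy atom: it is bonded to the ring oxygen O5, to C6, to one hydrogen and to the sulfur S3, and it is a stereocentre. C1, C2, C7 and C6 are plain methylene groups with nothing hanging from them. S3 leads over to an imidazole ring, where it sits on the carbon between the two ring nitrogens. One of those nitrogens bears a methyl group, and each of the remaining imidazole carbons bears a methylene arm running through oxygen to a carbamate that ends in a methylamino group. All of that hangs from the tetrahydropyran at C4 alone.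

The drawing leaves several things open. Which way does S3 point from C4 in the starting chair, axial or equatorial? Where does the ring go when it leaves that chair? How much does the pucker change along the way? And does the end of the step sit above the start or below it, and by how much?

The chair is the one in which S3 on C4 is axial. A chair with an axial group need not be the lower of the ring's two chairs. From the chair the ring passes to a twist-boat. The total pucker of the ring is 0.54 Å in the chair, 0.59 Å in the transition state and 0.76 Å in the twist-boat.

Energies are gas-phase electronic energy, measured from the first minimum, except where stated. The step carries a barrier of 9.1 kcal/mol in electronic energy, alongside a free energy barrier of 8.9 kcal/mol at 298 K (low modes treated after Grimme). The path began from one initial conformer. The end lies 5.3 kcal/mol above the start in electronic energy. The twist-boat holds the ring behind a return barrier of 3.8 kcal/mol in electronic energy. The free energy of the step at 298 K comes to 5.1 kcal/mol. The potential was built to copy ωB97M-V/def2-TZVPD. Everything here follows the atoms of the tetrahydropyran, with the imidazole and both carbamate arms riding on S3. The inverted chair lies beyond this step and was left out.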